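`N#Cc1ccc([C:6]2=[CH:9][CH2:4][S:2][CH:1]=[CH:8]2)cc1`

Sulfur S2 sits in a six-membered ring between the methylene carbon C4 and the alkene carbon C1, and C9 stands next to C4. The benzene ring with its cyano group sits on C6, which is joined to both C9 and C8: `N#Cc1ccc([C:6]2=[CH:9][CH2:4][S:2][CH:1]=[CH:8]2)cc1>>N#Cc1ccc(/[C:6]([CH:9]=[CH2:4])=[CH:8]/[CH:1]=[S:2])cc1`.

What changes? As drawn, from left to right, this step is a six-electron ring opening of a 2H-thiopyran, in which the bond from sulfur to the saturated ring carbon breaks, to an open-chain thiocarbonyl compound with a cis middle double bond. S2-C4 breaks. In the drawn product S2-C1, C4-C9 and C6-C8 have each risen to a double bond, while C9-C6 and C8-C1 have each dropped to a single bond.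

What should this cost? The forecaster reasoned that carbon and sulfur overlap weakly in a pi bond, so the thiocarbonyl should be a poor double bond. The forecaster reasoned that the ring would enjoy conjugation of its diene with the sulfur lone pair. The open chain would then lie above the ring, making the step uphill. The forecaster judged that the weakness of the thiocarbonyl taking shape should push the barrier up. The aryl group on C6 should help the transition state only marginally.

How high, then, is the climb? What follows is electronic energy at ωB97M-V/def2-TZVP on geometries from B3LYP-D3(BJ)/def2-SVP in the gas phase, with each barrier counted from the reactant at its lowest located minimum, wherever nothing else is named. The ring opening meets a barrier that comes to 33.1 kcal/mol above the reactant at its lowest located minimum, in electronic energy at ωB97M-V/def2-TZVP//B3LYP-D3(BJ)/def2-SVP in the gas phase. The blind forecast of 31.0 kcal/mol for the barrier in electronic energy above the reactant at its lowest located minimum at ωB97M-V/def2-TZVP//B3LYP-D3(BJ)/def2-SVP in the gas phase proved 2.1 kcal/mol too low.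

What becomes of that figure once vibrations enter? Zero-point energy yields a barrier that comes to 31.7 kcal/mol above the reactant at its lowest located minimum, in electronic energy with zero-point energy at ωB97M-V/def2-TZVP//B3LYP-D3(BJ)/def2-SVP in the gas phase. The enthalpy of activation is the heat content of the saddle point minus that of the reactant, at constant pressure, with vibrational and thermal energy counted in each. The saddle point then shows a barrier that comes to 31.8 kcal/mol above the reactant at its lowest located minimum, in enthalpy at ωB97M-V/def2-TZVP//B3LYP-D3(BJ)/def2-SVP in the gas phase.

And in free energy? The harmonic treatment yields a barrier that comes to 31.5 kcal/mol above the reactant at its lowest located minimum, in free energy (harmonic, 1 atm) at ωB97M-V/def2-TZVP//B3LYP-D3(BJ)/def2-SVP in the gas phase. The treatment of the low modes gives a barrier that comes to 31.6 kcal/mol above the reactant at its lowest located minimum, in free energy (low modes after Grimme, 1 atm) at ωB97M-V/def2-TZVP//B3LYP-D3(BJ)/def2-SVP in the gas phase.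

Does the standard state matter? The harmonic treatment now returns a barrier that comes to 31.5 kcal/mol above the reactant at its lowest located minimum, in free energy (harmonic, 1 M) at ωB97M-V/def2-TZVP//B3LYP-D3(BJ)/def2-SVP in the gas phase. The low-mode treatment returns a barrier that comes to 31.6 kcal/mol above the reactant at its lowest located minimum, in free energy (low modes after Grimme, 1 M) at ωB97M-V/def2-TZVP//B3LYP-D3(BJ)/def2-SVP in the gas phase.

From where is the climb counted? All the figures so far start at the reactant's lowest minimum. The minimum at the reactant end of the path is a starting point of its own. Counted from there, the calculation has a barrier that comes to 32.5 kcal/mol above the minimum at the reactant end of the path, in electronic energy at ωB97M-V/def2-TZVP//B3LYP-D3(BJ)/def2-SVP in the gas phase.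

Where does the step lead? The step carries a reaction energy of 20.4 kcal/mol between the reactant and the product, each at its lowest located minimum, in electronic energy at ωB97M-V/def2-TZVP//B3LYP-D3(BJ)/def2-SVP in the gas phase. The blind forecast of 14.0 kcal/mol for the reaction energy in electronic energy between the reactant and the product, each at its lowest located minimum at ωB97M-V/def2-TZVP//B3LYP-D3(BJ)/def2-SVP in the gas phase proved 6.4 kcal/mol too low. The path shows a reaction energy of 28.4 kcal/mol between the minima at the two ends of the path, in electronic energy at ωB97M-V/def2-TZVP//B3LYP-D3(BJ)/def2-SVP in the gas phase. The same path has a reaction energy of 22.6 kcal/mol between the minima at the two ends of the path, in electronic energy at B3LYP-D3(BJ)/def2-SVP in the gas phase.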